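What sits on the reacting atoms of `CO[C:9](=[CH2:1])[O:3][CH2:4]/[CH:2]=[CH:8]/NC(C)=O>>CO[C:9]([CH2:1][C@H:8](NC(C)=O)[CH:2]=[CH2:4])=[O:3]`? C9 bears a methoxy group as well as O3, and a double bond joins it to the methylene end C1. C4 is a methylene carbon between O3 and C2. C8 bears one hydrogen and the nitrogen of an acetamide group, and a double bond joins it to C2.

The step drawn here, read from left to right, is a Claisen-type [3,3]-sigmatropic rearrangement of an allyl vinyl or allyl aryl ether, sulfide or amine.

Which atoms take part, and which bonds change? The reacting chain runs from C1 through C9, O3, C4 and C2 to C8. C1-C8 forms between the two ends of this chain, and O3-C4 breaks. C9-O3 rises to a double bond, and C4-C2 rises to a double bond. C1-C9 drops to a single bond, and C2-C8 drops to a single bond. At the saddle point the six reacting atoms form a ring, boat in shape.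

What is new in the product `[CH2:4]=[CH:2][C@H:8]([CH2:1][C:9](=[O:3])OC)NC(C)=O`? C9 is now the carbonyl carbon of a methyl ester. C8 is a stereocentre, and it bears the acetamide nitrogen, the methylene C1 and a vinyl group made of C2 and C4.

One level throughout, B3LYP-D3(BJ)/def2-SVP, gas phase, geometries and harmonic frequencies included; in this class one molecule passes through the saddle point; each barrier is taken from the reactant at its lowest located minimum.

The zero-point energy is the vibrational energy left at absolute zero; the saddle point's share less the starting point's is added to the electronic barrier.

-1.9 kcal/mol: that is the correction of this step, whose barrier is 20.0 kcal/mol in electronic energy and 18.1 kcal/mol with zero-point energy.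

Among 2,211 steps of this class the correction runs from -1.8 kcal/mol to -0.9 kcal/mol in four cases of five, with -1.4 kcal/mol as its median; the step told here lies under that range.

With 1.4 kcal/mol taken off, the electronic barrier met the barrier with zero-point energy within 0.5 kcal/mol in at least four of five counted steps; the same serves for a further step of the class.

Tried on this step: 20.0 kcal/mol with 1.4 kcal/mol taken off comes to 18.6 kcal/mol; the calculation gives 18.1 kcal/mol: 0.5 kcal/mol off, inside the margin; the margin is the greater distance from the median to an end of the range, so a step past the end nearer the median may still fall inside it.

How often such an estimate holds was counted on some computed cases of the class; for further cases it may hold less often.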